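How high is the barrier for the step that joins `[O:1]=[C:9]=CCl` and `O=[C:5]=[CH:2]C(F)(F)F` into `O=C1O/C(=C\Cl)[C@H]1C(F)(F)F`, and by how much does that number differ from one level of theory to the next?

Two bonds form: C2-C9 and C5-O1. No bond breaks outright. C2-C5 drops to a single bond. C9-O1 drops to a single bond as well. Each reactant brings a carbon with two double bonds: in one, C9 is bonded to O1 and to the chlorine-bearing carbon; in the other, C5 is bonded to its oxygen and to C2, which also bears the trifluoromethyl group and a hydrogen. The product has a four-membered ring of C2, C9, O1 and C5. The chlorine-bearing carbon stands outside this ring, doubly bonded to C9, and C5 carries a carbonyl oxygen.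

The step drawn here, read from left to right, is a [2+2] cycloaddition of two ketenes to a 4-alkylidene beta-lactone (the diketene type).

The saddle point and the minima on both sides were optimised at B3LYP-D3(BJ)/def2-SVP. The two other levels, PBE0-D3(BJ)/def2-TZVP and ωB97X-D/6-311+G(d,p), are single points on those geometries. What does it take to reach the saddle point from the two separated molecules? Where does the product lie against them? How far apart do the levels put these numbers?

The level is B3LYP-D3(BJ)/def2-SVP in the gas phase and the energies are given in electronic energy, unless something else is named; a barrier is counted from the separated molecules.

For the climb to the saddle point, the calculation gives a barrier in electronic energy above the separated molecules at B3LYP-D3(BJ)/def2-SVP in the gas phase that comes to 19.0 kcal/mol. Between the two sides of the step, it has a reaction energy in electronic energy between the separate, relaxed molecules of the two sides at B3LYP-D3(BJ)/def2-SVP in the gas phase that comes to -32.6 kcal/mol.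

Next comes the single point at the second level. On the same structures, the saddle point lies at a barrier in electronic energy above the separated molecules at PBE0-D3(BJ)/def2-TZVP//B3LYP-D3(BJ)/def2-SVP in the gas phase that comes to 17.1 kcal/mol. For the two sides of the step, this single point yields a reaction energy in electronic energy between the separate, relaxed molecules of the two sides at PBE0-D3(BJ)/def2-TZVP//B3LYP-D3(BJ)/def2-SVP in the gas phase that comes to -35.0 kcal/mol. Going from B3LYP-D3(BJ)/def2-SVP to PBE0-D3(BJ)/def2-TZVP//B3LYP-D3(BJ)/def2-SVP, in electronic energy in the gas phase, lowers the barrier, counted from the separated molecules, by 1.9 kcal/mol.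

The third level remains, again as a single point on those structures. Here the saddle point comes with a barrier in electronic energy above the separated molecules at ωB97X-D/6-311+G(d,p)//B3LYP-D3(BJ)/def2-SVP in the gas phase that comes to 21.7 kcal/mol. The two sides of the step are separated by a reaction energy in electronic energy between the separate, relaxed molecules of the two sides at ωB97X-D/6-311+G(d,p)//B3LYP-D3(BJ)/def2-SVP in the gas phase that comes to -30.9 kcal/mol. Going from B3LYP-D3(BJ)/def2-SVP to ωB97X-D/6-311+G(d,p)//B3LYP-D3(BJ)/def2-SVP, in electronic energy in the gas phase, raises the barrier, counted from the separated molecules, by 2.7 kcal/mol.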